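`C[CH3:7].C/C(N)=[N:9]\[CH:5]=O`

On one side stands ethane, whose reacting carbon C7 bears a methyl group and three hydrogens, one of them H7; on the other stands a formyl compound of acetamidine, whose formyl carbon C5 bears a hydrogen and a doubly bonded oxygen and is joined by a single bond to the imine nitrogen N9: `C[CH3:7].C/C(N)=[N:9]\[CH:5]=O>>C/C(N)=[N:9]/[H].C[CH2:7][CH:5]=O`. The bonds that change in this step: a carbon-carbon bond forms, a hydrogen-nitrogen bond forms, a carbon-hydrogen bond breaks and a carbon-nitrogen bond breaks; the members of its class, steps that start from two molecules, drawn from a public data set and recomputed here, share this pattern. Membership goes by the changing bonds and by which of them share an atom, not by what else the molecules bear; the largest member has 10 non-hydrogen atoms. N9 is joined by a double bond to the amidine carbon, and that carbon bears a methyl group and an amino group. N9 carries no hydrogen as drawn, and C5 has no bond to any carbon. Ethane has no heteroatom and no multiple bond, and its two carbons are equivalent as drawn; the labelled one is C7. Between the two molecules, C7-H7 breaks and C5-N9 breaks, while C7-C5 forms and N9-H7 forms. At the saddle point the reacting atoms C7, H7, N9 and C5 form a ring of four atoms. The products are propanal, in which C7 bears C5 in place of H7, and acetamidine, in which N9 bears the former H7 in place of C5. Electronic energies in the gas phase, barriers from the separated molecules; both levels on geometries from B3LYP-D3(BJ)/def2-SVP. The barrier of this step: 73.8 kcal/mol at M06-2X/def2-TZVP; 74.5 kcal/mol at ωB97M-V/def2-TZVP; the move, +0.7 kcal/mol. Of its class 130 steps are computed alike: for them that move has a median of 0.0 kcal/mol, and eight of ten lie between -0.9 kcal/mol and +0.5 kcal/mol: this step lies over the upper end of that span. In the median the class hardly moves, by 0.0 kcal/mol: what matters is the allowance; the barrier at ωB97M-V/def2-TZVP of a next step computed alike is estimated by its barrier at M06-2X/def2-TZVP with the class's median added, give or take 0.9 kcal/mol: the sum lay that near in eight of ten or more of the steps counted. With nothing added this step's barrier at M06-2X/def2-TZVP lies 0.7 kcal/mol from the one at ωB97M-V/def2-TZVP; the class's median brings it to 73.8 kcal/mol, which is 0.7 kcal/mol off: within the allowance; the allowance is the greater distance from the median to an end of the span, so a step past the end nearer the median may still lie within it. The 130 steps counted include this step.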